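What is the barrier for this step, and how far does it depend on the kind of calculation behind it?

Let us start with the groups on the reacting atoms, as drawn in `[F:5][C:6][F:2].O=C(C(F)(F)F)[C:4]#[C:7]c1ccccc1>>O=C(C(F)(F)F)[C:4]1=[C:7](c2ccccc2)[C@:6]1([F:5])[F:2]`. As drawn, from left to right, this step is an addition of a singlet carbene to an alkyne (a cyclopropene forms).

Take the small molecule on the left. It has one carbon, C6, and two fluorine atoms, F5 and F2, each joined to that carbon by a single bond. C6 has no other neighbour, so it carries two bonds as drawn, and no formal charge is written on it.

Now take the larger molecule. It is a ketone with an alkyne on one side of its carbonyl group and a trifluoromethyl group on the other. The triple bond runs between C4 and C7. C4 is joined to the carbonyl carbon. C7 is joined to a phenyl ring. Neither alkyne carbon bears a hydrogen, and the two ends of the triple bond carry different groups.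

Next, look across the arrow. On the left, C6 is bonded to neither alkyne carbon. On the right, it is bonded to both, so two bonds form: C6-C4 and C6-C7. The triple bond C4-C7 on the left is drawn as a double bond on the right.

What is new in the product is a three-membered carbon ring. In it, C6 bears F5 and F2, C4 bears the carbonyl group, and C7 bears the phenyl ring.

Geometries from B3LYP-D3(BJ)/def2-SVP; on them electronic energies in the gas phase, barriers from the separated molecules. +3.1 kcal/mol: by so much this step's barrier moves from B3LYP-D3(BJ)/def2-SVP, 4.5 kcal/mol, to B3LYP-D3(BJ)/def2-TZVP, 7.6 kcal/mol. Of its class 35 steps are computed alike: for them that move has a median of +2.9 kcal/mol, and eight of ten lie between +2.4 kcal/mol and +3.5 kcal/mol: this step lies inside that span. What to allow for on a next step of this class computed alike: 0.6 kcal/mol around the barrier at B3LYP-D3(BJ)/def2-SVP with the class's median added, as in eight of ten or more of these steps. This step's own sum, 7.4 kcal/mol, misses its barrier at B3LYP-D3(BJ)/def2-TZVP by 0.2 kcal/mol: within the allowance; taken as it is, the barrier at B3LYP-D3(BJ)/def2-SVP misses that at B3LYP-D3(BJ)/def2-TZVP by 3.1 kcal/mol; this step is one of the 35 steps counted.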